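Bonds change in this step: `[Rh+2:6]<-1<-2<-3<-4(<-[cH]5[cH]4[cH-]1[cH]2[cH]35)([O:1]C(C)=[O:4])<-[n:3]1n(CCCC(O)=O)/c(ccc1-c1ccc(c[cH:5]1)O)=N/[H]>>[Rh+2:6]<-1<-2<-3<-4<-5(<-[cH]6[cH]2[cH]3[cH]5[cH-]46)([c:5]2c(ccc(c2)O)-c2cc/c(n(CCCC(O)=O)[n:3]12)=N\[H])<-[O:1]=C([OH:4])C`
As drawn, Rh6-C5 and H5-O4 form, and C5-H5 breaks. The step is a carbon-hydrogen cleavage at rhodium in which a bound carboxylate takes the hydrogen. An arrow in the drawing shows a ligand atom that lends electrons to the metal, and arrows from neighbouring carbons stand for one side-on hold. OrbMol v2 (a neural network potential) yielded both geometries and energies. At the start Rh6 carries cyclopentadienyl and acetate. The acetate reaches Rh6 through O1, while its other oxygen, O4, stands away from the metal. The organic ligand reaches Rh6 through N3, a member of a ring with adjacent nitrogens. The neighbouring nitrogen of that ring carries a butanoic acid chain, and the ring carbon beyond it carries an imine group. On the other side of N3, a ring carbon bears a phenol ring, and C5, holding H5, lies next to the carbon of that link. The drawing of the end closes a new ring through Rh6, C5, the phenol carbon beside it, the ring carbon attached there, and N3. Acetic acid stays on the metal through its carbonyl oxygen, O1.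

The drawing leaves the geometry open. How near does C5 lie to the metal before the step begins? At the start C5 is within reach of Rh6, a contact that is not drawn. Where does H5 stand between C5 and O4 at the saddle? C5-H5 passes from 1.08 Å in the reactant form to 1.25 Å in the transition state; H5-O4 is 1.44 Å in the transition structure and 0.98 Å in the product form. Along what line does it travel? At the saddle point the angle C5-H5-O4 comes to 163°. How does the new metal-carbon bond develop? Rh6-C5 is 2.48 Å in the reactant form, 2.22 Å at the transition state and 2.01 Å in the product form. At the saddle point the angle O1-Rh6-C5 comes to 101°. Does the acetate keep its hold through O1 as it takes up H5? Rh6-O1 is 2.02 Å in the reactant form, 2.06 Å at the saddle point and 2.13 Å in the product form. Does the nitrogen anchor stay in place? Rh6-N3 moves from 2.15 Å in the reactant form to 2.12 Å in the transition state and to 2.12 Å in the product form. The angle N3-Rh6-C5 is 78° at the transition state and 79° in the product form.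

This is one step of the cycle, from a complex treated as already formed. The whole is a singly charged cation, computed without a counterion. OrbMol v2 aims to copy ωB97M-V/def2-TZVPD, and a small network trained at that level on like steps corrected its electronic energies. Which form sets the start of the climb? The barrier starts from the form with a free carboxylate arm, not from the chelate. Barriers start from the first minimum, as gas-phase electronic energy. The path from that minimum to the saddle crosses a 9.8 kcal/mol barrier. The path was followed from one starting conformer. The second minimum sits 14.6 kcal/mol below the first, and the product form faces a barrier that comes to 24.4 kcal/mol for the way back. Zero-point energy is left out of the electronic energies, while a hydrogen moves in this step.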